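Let us start with what stands on the board. The amino member is `N/[N:3]=[N:9]/C[C:8](=O)[OH:4]`, the methyl member is `C/[N:3]=[N:9]/C[C:8](=O)[OH:4]`, and the two differ only in the group on N3. In both, N3 is doubly bonded to N9, a methylene group links N9 to the carboxyl carbon C8, and C8 carries the hydroxyl oxygen O4. Three bonds are redrawn in the same step: C8-N9 forms and closes a three-membered ring, O4-N3 forms, and C8-O4 breaks. The reacting atoms make a ring of four atoms at the transition state. The varied group therefore sits directly on an atom that receives a new bond, and next to N9.

What would one expect from the structures alone? The forecaster reasoned that the lone pair of the amino group would push electron density through the azo unit toward N9, the atom that must attack C8. It also reasoned that the amino nitrogen would leave N3 poorer by induction and more willing to take up the migrating oxygen. The forecaster thought that the same donation would stabilise the amino reactant and temper the effect. The methyl group was expected to do neither of these things for N9 or N3.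

Now we need energies, and what follows is electronic energy at ωB97M-V/def2-TZVP on geometries from B3LYP-D3(BJ)/def2-SVP in the gas phase wherever nothing else is named, with each barrier counted from the minimum at the reactant end of the path. On the barrier: the blind forecast that the amino member would have the lower barrier does not hold: the barrier in electronic energy above the minimum at the reactant end of the path at ωB97M-V/def2-TZVP//B3LYP-D3(BJ)/def2-SVP in the gas phase for the methyl member, 100.2 kcal/mol, and that for the amino member, 99.2 kcal/mol, are about the same. For the pair the calculation gives a plain statement: the barrier in electronic energy above the minimum at the reactant end of the path at ωB97M-V/def2-TZVP//B3LYP-D3(BJ)/def2-SVP in the gas phase of the amino member and that of the methyl member lie 1.0 kcal/mol apart, which counts as about the same.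

Next we look at each saddle point, and by bond order is meant the Wiberg bond order in the IAO basis, by charge the IAO charge, at B3LYP-D3(BJ)/def2-SVP. The group stands on N3, and we ask about O4-N3: the calculation gives that the share of its change in bond order that O4-N3 has made at the transition state of the amino member, 52%, is smaller than that at the transition state of the methyl member, 59%. For the charge on that atom, the charge on N3 at the transition state of the methyl member, -0.01 e, is more negative than that at the transition state of the amino member, 0.07 e. The oxygen that migrates comes next: the charge on O4 at the transition state of the methyl member, -0.52 e, is more positive than that at the transition state of the amino member, -0.63 e. For the bond it leaves, the share of its change in bond order that C8-O4 has made at the transition state of the amino member, 77%, is larger than that at the transition state of the methyl member, 69%. Then the ring closure at the neighbouring nitrogen: the share of its change in bond order that C8-N9 has made at the transition state of the methyl member, 49%, is smaller than that at the transition state of the amino member, 69%. For the attacking atom itself, the charge on N9 at the transition state of the methyl member, -0.27 e, is more negative than that at the transition state of the amino member, -0.23 e, and at the carbon it attacks, the charge on C8 at the transition state of the methyl member, 0.48 e, and that at the transition state of the amino member, 0.48 e, are about the same.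

As for the place along the path, the transition state of the amino member is late, and the transition state of the methyl member is central. Where does each step end? The calculation gives that the reaction energy in electronic energy between the minima at the two ends of the path at ωB97M-V/def2-TZVP//B3LYP-D3(BJ)/def2-SVP in the gas phase for the amino member, 79.4 kcal/mol, is higher than that for the methyl member, 70.5 kcal/mol.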